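`Fc1ccccc1C[S@@H+:2][SiH2-:1]`

Si1-H2 is the bond to be made and S2-H2 the bond to be broken in `Fc1ccccc1C[S@@H+:2][SiH2-:1]>>Fc1ccccc1C[S:2][SiH3:1]`. The step drawn here, read from left to right, is a shift of a hydrogen from sulfur to silicon in the Lewis adduct of a silylene with a single thiol molecule, the second half of the insertion into the S-H bond, computed in the gas phase. The left side is a single molecule, the adduct, in which the sulfur atom S2 carries a formal positive charge and the silicon atom Si1 a formal negative charge. These two opposite charges stand on directly bonded atoms, so the adduct as a whole is neutral. H2 is one of three bonds at S2, and the labelled drawing marks S2 as a stereocentre. Si1 bears two hydrogen atoms on the left and three on the right, the former H2 being the new one. A methylene group links the sulfur to a benzene ring, and a fluorine atom occupies the ring position ortho to that methylene group. The right side is again a single molecule, a neutral sulfide with a silyl group on sulfur, and no atom in it has a formal charge. S2 is two-coordinate there and carries no stereo mark. The shift of H2 runs between two directly bonded atoms, S2 and Si1. Adduct and sulfide are isomers. The class is one in which one molecule becomes another; the two reaction energies told here are taken between the reactant and the product, each at its lowest located minimum, as the product side's energy less the reactant side's; a single level serves throughout, B3LYP-D3(BJ)/def2-SVP in the gas phase, for geometries and harmonic frequencies too; the free energies refer to 298.15 K and to ideal gases at 1 atm each; by the entropy term is meant minus the temperature times the step's change of entropy: plus where entropy falls, minus where it rises. The correction of this step is +1.3 kcal/mol: its reaction energy is -43.0 kcal/mol in electronic energy and -41.7 kcal/mol in free energy. The entropy term alone comes to +0.8 kcal/mol: as many molecules leave as entered, and what changes is mostly vibration; the rest of the correction, +0.5 kcal/mol, is zero-point energy and thermal enthalpy. Over 17,607 computed steps of every class in which one molecule becomes another (up to 26 non-hydrogen atoms), the correction has a median of +0.1 kcal/mol, and four in five lie between -1.6 kcal/mol and +3.1 kcal/mol; so the rule by the count of molecules reads, for a step of no known class: its electronic reaction energy unchanged, with 3.0 kcal/mol as the margin. In this one class 141 steps are counted: median correction +1.3 kcal/mol, four fifths of them between +0.5 kcal/mol and +2.2 kcal/mol; the step told here stands inside that range. On a further step of the class the estimate of the reaction energy in free energy is its electronic reaction energy plus 1.3 kcal/mol, with a margin of 0.9 kcal/mol (how far that range reaches from its median: at least four in five of the counted steps stay within that margin); neither margin says how accurate a reaction energy is at this level: each measures the spread of the correction; 0.9 kcal/mol on a median correction of 1.3 kcal/mol: more than half: what the class adds for a further step is the direction of the correction more than a number. Worked on this step, the rule by the count of molecules keeps -43.0 kcal/mol; the calculation has -41.7 kcal/mol; the two lie 1.3 kcal/mol apart, inside the count's margin of 3.0 kcal/mol. The class's rule on this step: -43.0 kcal/mol plus 1.3 kcal/mol gives -41.7 kcal/mol, which is the computed value to the tenth; of the two the class's rule lands nearer.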